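Trace the reaction `C=C[N:2]=[N+:4]=[N-:7].C[C:5](C1CCC1)=[CH2:1]>>C=C[N:2]1[N:4]=[N:7][CH2:1][C@@:5]1(C)C1CCC1` along its path from the reactant end to the product end, and say where the transition state lies and how high the barrier is.

Two bonds have to be made: N2-C5 and N7-C1. In the azide, the open chain runs N2, N4, N7. N2 carries the vinyl group, N4 in the middle holds the formal positive charge, and the terminal atom N7 holds the formal negative charge. In the alkene, C5 carries the methyl group and the cyclobutyl ring, and C1 is the methylene end. The four-membered ring stands unchanged on both sides of the arrow, and so do the methyl group and the vinyl group.

As for the bonds to be given up, the drawing has no link that is lost entirely. N2-N4 drops to a single bond. C5-C1 drops to a single bond. The drawing has a double bond between N4 and N7 on both sides of the arrow. N2 joins the substituted carbon C5 and N7 joins the methylene carbon C1, so the chain of three nitrogens closes on the two alkene carbons. The molecule drawn on the right, `C=C[N:2]1[N:4]=[N:7][CH2:1][C@@:5]1(C)C1CCC1`, holds a ring of five atoms: N2, N4, N7, C1 and C5.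

The step drawn here, read from left to right, is a 1,3-dipolar cycloaddition of an azide to an alkene.

Two conventions apply to the numbers that come. For the energies, unless the sentence names something else, read every energy as electronic energy at B3LYP-D3(BJ)/def2-SVP in the gas phase and every barrier as measured from the complex of the two partners. For the bonds, by bond order is meant the Wiberg bond order in the IAO basis.

Where does the transition state lie? The transition state comes at 41% of the stretch of the path in which the bonds change.

How far apart do N2 and C5 stand at that point, and how far apart N7 and C1? Once 41% of the stretch of the path in which the bonds change lies behind, the electronic energy at B3LYP-D3(BJ)/def2-SVP in the gas phase has come to 18.6 kcal/mol above the complex of the two partners; N2-C5 measures 2.24 Å (bond order 0.26), N7-C1 measures 2.11 Å (0.38).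

How high is the barrier? The computed climb is a barrier of 18.6 kcal/mol above the complex of the two partners, in electronic energy at B3LYP-D3(BJ)/def2-SVP in the gas phase. Beside it stands a barrier of 24.4 kcal/mol above the complex of the two partners, in electronic energy at ωB97M-V/def2-TZVP//B3LYP-D3(BJ)/def2-SVP in the gas phase.

How far have the bond changes come at the transition state? Judged by how far the bond changes have come at the transition state, 33% on average (under 40% early, over 60% late), the transition state is early; the per cent of the stretch says where it lies on the way, which is another measure. Along the path the bonds change in one stage.

Then the atoms to look at are again C5 and C1, the two carbons of the alkene, with N2 and N7 as their nitrogen partners: once 76% of the stretch of the path in which the bonds change lies behind, the electronic energy at B3LYP-D3(BJ)/def2-SVP in the gas phase has come to 4.5 kcal/mol above the complex of the two partners; N2-C5 measures 1.93 Å (bond order 0.63), N7-C1 measures 1.66 Å (0.85).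

The point at 76% of that stretch is not the path's end: its energy stands 27.0 kcal/mol above the minimum at the product end of the path. The calculation gives a reaction energy of -22.5 kcal/mol between the minima at the two ends of the path, in electronic energy at B3LYP-D3(BJ)/def2-SVP in the gas phase.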